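Note to self, starting at the reactant end of the path, where no bond has started to change and two separate molecules face each other: `CC/[CH:8]=[N+:4](/C)[O-:9].C[C:2](C)=[S:5]>>CC[C@@H:8]1[N:4](C)[O:9][C:2](C)(C)[S:5]1`.

As drawn, from left to right, this step is a 1,3-dipolar cycloaddition of a nitrone to a thiocarbonyl group.

Now the atoms, one molecule at a time. The nitrone has a three-atom unit: C8, N4, O9. C8 carries one hydrogen and an ethyl group, and it is double-bonded to N4. N4 carries a methyl group and the formal plus charge. O9 is joined to N4 alone and carries the formal minus charge. So N4 stands in the middle of the unit, with C8 and O9 as its two ends, and at this end of the path neither end has any bond to the other molecule.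

The other molecule carries the thiocarbonyl group. C2 carries two methyl groups and is double-bonded to S5. S5 has no other substituent, and this molecule has no formal charges.

Which atoms pair up? Read it off the product. The carbon end of the nitrone goes to sulfur, and the oxygen end goes to carbon. Two new bonds are needed. C8-S5 forms. O9-C2 forms. C8-N4 drops to a single bond, and S5-C2 drops to a single bond. The nitrogen-oxygen bond is drawn single on both sides. No bond breaks outright, and no atom leaves: the product holds every atom of both partners.

The product is a saturated five-membered ring. Going round it: C8, N4, O9, C2, S5, and back to C8. The formal charges on N4 and O9 are gone. C2 now holds oxygen, sulfur and its two methyl groups. C8 now holds nitrogen, sulfur, hydrogen and the ethyl group, four different substituents, and the product is drawn with one configuration at C8.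

Groups on the reacting atoms, as a list for later: an ethyl group and a hydrogen on C8, a methyl group on N4, two methyl groups on C2, and no substituent on O9 or S5 beyond the ring bonds.

A bond's progress is the share made of its change in Wiberg bond order from end to end of the path; the energies, electronic, in the gas phase, at B3LYP-D3(BJ)/def2-SVP, count from the complex of the two partners. 5.5 kcal/mol is the barrier, -15.4 kcal/mol the reaction energy. The saddle point has C8-S5 at 2.57 Å (bond order 0.29) and O9-C2 at 2.02 Å (bond order 0.38). 35%: so far, on the mean, the two forming bonds have come at the saddle point; over 32 steps of the class, computed alike, the median is 34%, and the middle eight tenths run from 28% to 39%: this step lies inside that span. These steps split at their median reaction energy, -15.2 kcal/mol: the more downhill half has its saddle points at a median of 32%, the other half at 37%: in this class the bonds have come less far at the saddle points of the more downhill steps; this step is of the more downhill half. Its class beside two others computed alike, in the order of their median reaction energies; each gives that median and the median of how far the bonds have come at the saddle points: a 1,3-dipolar cycloaddition of a sulfine (a thiocarbonyl oxide) to an alkyne, 633 steps: -56.9 kcal/mol, 30%; this step's class, 32 steps: -15.2 kcal/mol, 34%; an ester pyrolysis (syn elimination of an acid from a carboxylic or carbonic ester), 208 steps: +8.8 kcal/mol, 53%. In this step's class the bonds have come within 6 points of the class's median in eight of ten or more of the steps: so much to allow for on a next step of the class; less far the more downhill that next step is. At the more reliable ωB97M-V/def2-TZVP the median reaction energy for the 1,3-dipolar cycloaddition of a sulfine to an alkyne would be about -49 kcal/mol in place of -56.9 kcal/mol.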